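Bonds to make in `COC(=O)[C:1]#[N+:5][N-:8]C.c1cncc([C:6]#[CH:7])c1>>COC(=O)[c:1]1[n:5][n:8](C)[c:6](-c2cccnc2)[cH:7]1`: C1-C7 and N8-C6. As drawn, none breaks. C1 carries the ester group and is triple-bonded to N5, N5 stands between C1 and N8, and N8 carries the methyl group. C6 carries the pyridyl ring, and C7 is the alkyne end with the hydrogen on it. C7 bonds to C1 and C6 bonds to N8, so a five-membered ring closes through C1, N5, N8, C6 and C7.

As drawn, from left to right, this step is a 1,3-dipolar cycloaddition of a nitrile imine to an alkyne.

Two things to pin down for later. How high is the saddle point over the two starting molecules? And when someone quotes "the barrier" for this one saddle point, which number do they mean, given that several correct ones exist?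

Start from the plain convention: here the level is ωB97M-V/def2-TZVP//B3LYP-D3(BJ)/def2-SVP in the gas phase, energies are told in electronic energy and a barrier is measured from the separated molecules, save where something else is named. The saddle point then comes with a barrier of 7.0 kcal/mol above the separated molecules, in electronic energy at ωB97M-V/def2-TZVP//B3LYP-D3(BJ)/def2-SVP in the gas phase.

How far does each correction move that number? Zero-point energy is the opening rung of the ladder: the barrier, counted from the separated molecules, moves by 0.3 kcal/mol when electronic energy with zero-point energy takes the place of electronic energy at B3LYP-D3(BJ)/def2-SVP in the gas phase: the two values count as about the same. Enthalpy is the next rung, and there the saddle point stands at a barrier of 7.2 kcal/mol above the separated molecules, in enthalpy at ωB97M-V/def2-TZVP//B3LYP-D3(BJ)/def2-SVP in the gas phase. Then comes free energy, where the calculation has a barrier of 19.6 kcal/mol above the separated molecules, in free energy (harmonic, 1 atm) at ωB97M-V/def2-TZVP//B3LYP-D3(BJ)/def2-SVP in the gas phase. Treating the low modes after Grimme at the same pressure, the saddle point stands at a barrier of 20.9 kcal/mol above the separated molecules, in free energy (low modes after Grimme, 1 atm) at ωB97M-V/def2-TZVP//B3LYP-D3(BJ)/def2-SVP in the gas phase.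

The standard state of a free energy for dissolved species is the reference concentration of unit molarity at which each species is taken to stand, in place of the reference pressure of a gas. Switching to it with the harmonic treatment gives a barrier of 17.7 kcal/mol above the separated molecules, in free energy (harmonic, 1 M) at ωB97M-V/def2-TZVP//B3LYP-D3(BJ)/def2-SVP in the gas phase. The same switch with the low modes after Grimme gives a barrier of 19.0 kcal/mol above the separated molecules, in free energy (low modes after Grimme, 1 M) at ωB97M-V/def2-TZVP//B3LYP-D3(BJ)/def2-SVP in the gas phase.

Now for where the step leads. The path ends with a -105.2 kcal/mol reaction energy between the minima at the two ends of the path, in electronic energy at B3LYP-D3(BJ)/def2-SVP in the gas phase. The step has a -110.5 kcal/mol reaction energy between the minima at the two ends of the path, in electronic energy at ωB97M-V/def2-TZVP//B3LYP-D3(BJ)/def2-SVP in the gas phase.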